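`C[O:6][C:9]1(N)C[O:2][CH2:4]1`

Which bonds have to be made and broken among C9, O2, C4 and O6 in `C[O:6][C:9]1(N)C[O:2][CH2:4]1>>C[O:6][CH2:4][C@:9]1(N)C[O:2]1`?

This step is classed by the bonds that change in it: two carbon-oxygen bonds form and two carbon-oxygen bonds break; the other members are steps that start from one molecule, taken from two public data sets and computed anew, that share this pattern. The sorting looks at the changing bonds and at which of them share an atom, at nothing beyond in the molecule; the members hold up to 9 non-hydrogen atoms.

What is the starting molecule? It is a saturated four-membered ring of three carbons and one oxygen, O2. O2 is bonded on one side to C4, a methylene carbon, and on the other to an unlabelled methylene carbon. Both of these methylene carbons are bonded to C9. Beyond the ring, C9 carries an amino group and a methoxy group, whose oxygen is O6.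

Which atoms change partners? C9-O6 breaks and C4-O6 forms, which passes the methoxy group from C9 to C4. C4-O2 breaks and C9-O2 forms, which passes O2 from C4 to C9.

What do the reacting atoms make at the saddle point? There, C9, O2, C4 and O6 form a ring of four atoms.

What is new in the product? A three-membered ring of C9, O2 and the unlabelled methylene carbon is closed by the new C9-O2 bond. C9 now bears O2 in place of O6 and is drawn with a defined configuration. C4 now stands outside the ring and bears O6.

On geometries from B3LYP-D3(BJ)/def2-SVP throughout: electronic energies in the gas phase, with barriers from the minimum at the reactant end of the path.

84.0 kcal/mol at M06-2X/def2-TZVP, 78.8 kcal/mol at ωB97M-V/def2-TZVP: this step's barrier moves by -5.2 kcal/mol between the two. The 127 steps of its class computed alike show -5.4 kcal/mol in the median for that change, eight of ten between -6.3 kcal/mol and -3.8 kcal/mol: this step lies inside that span. Take the barrier at M06-2X/def2-TZVP of a next step computed alike and add the median of its class; the barrier at ωB97M-V/def2-TZVP should lie within 1.6 kcal/mol of that: of the steps counted, eight of ten or more bear that out. This step's own barriers, 84.0 kcal/mol at M06-2X/def2-TZVP and 78.8 kcal/mol at ωB97M-V/def2-TZVP, differ by 5.2 kcal/mol; adding the median gives 78.6 kcal/mol and leaves 0.2 kcal/mol: within the allowance. This step is one of the 127 steps counted.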